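`c1cc(/[CH:4]=[CH:8]/[CH2:1][SiH3:7])co1`

In the reactant a silyl group, silicon with three hydrogens, sits on the methylene carbon C1, and a furan ring sits on C4, the other end of the chain of C1, C8 and C4: `c1cc(/[CH:4]=[CH:8]/[CH2:1][SiH3:7])co1>>c1cc([C@@H:4]([SiH3:7])[CH:8]=[CH2:1])co1`. As drawn, from left to right, this step is a 1,3-silyl shift of an allylsilane. The reactant `[SiH3:7][CH2:1]/[CH:8]=[CH:4]/c1ccoc1` has a double bond between C4 and C8, drawn trans, so the furan ring on C4 and the silicon-bearing methylene on C8 stand on opposite sides of it. C4 and C8 each carry one hydrogen, and C1 carries two hydrogens beside Si7. The furan ring is a five-membered ring of four carbons and one oxygen. It is joined to C4 through a ring carbon with no bond to the ring oxygen, at a beta position, with one ring carbon between it and the oxygen. No atom of the ring carries a label, and none of the ring's bonds stands among those that change. No bond to hydrogen changes either. Si7-C1 breaks and Si7-C4 forms, so the silicon passes from one end of the chain to the other in the same step. C1-C8 rises to a double bond, and C8-C4 drops to a single bond. The product `[CH2:1]=[CH:8][C@H:4]([SiH3:7])c1ccoc1` has a new terminal double bond between C8 and C1, and C4 now bears silicon, its hydrogen, the furan ring and C8. The reactant holds no stereocentre; in the product C4 is one, drawn as a single enantiomer. Gas phase, electronic energies, barriers from the reactant at its lowest located minimum; the geometries come from B3LYP-D3(BJ)/def2-SVP. This step's barrier reads 52.0 kcal/mol at B3LYP/def2-SVP and 50.1 kcal/mol at B3LYP-D3(BJ)/def2-SVP, a move by -1.9 kcal/mol. That move has a median of -1.6 kcal/mol in its class (138 steps computed alike) and runs from -2.6 kcal/mol to -0.4 kcal/mol in eight of ten: this step lies inside that span. A next step of this class computed alike: its barrier at B3LYP/def2-SVP plus the class's median, give or take 1.2 kcal/mol, is what to expect at B3LYP-D3(BJ)/def2-SVP: it held in eight of ten or more of these steps. This step's own sum, 50.4 kcal/mol, misses its barrier at B3LYP-D3(BJ)/def2-SVP by 0.3 kcal/mol: within the allowance; with nothing added the two barriers lie 1.9 kcal/mol apart; this step is itself among the 138 steps counted.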